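I start with what the forecaster could see, and what not. It had the two drawn structures, the list of changing bonds, the level and the medium. It had no number from the calculation.

I read the structures myself. The reactant is `N/[N:6]=[N:5]/C[C:4](=O)[OH:3]`. It carries a carboxylic acid group at C4, with the hydroxyl oxygen O3 on that carbon. One methylene group links C4 to N5, and N5 is drawn doubly bonded to N6. The product is `N[N:6]([N:5]1C[C:4]1=O)[OH:3]`. C4-N5 forms, so a ring of three atoms closes. C4-O3 breaks. O3-N6 forms, so the hydroxyl group ends up on nitrogen. N6-N5 drops to a single bond. The four reacting atoms make a ring of four at the saddle point.

Now the forecast. The forecaster reasoned that the small ring and the lost nitrogen-nitrogen double bond should put the product high above the reactant. It reasoned that the transition state should therefore look like the product. The forecaster judged N5 a poor nucleophile toward the carboxyl carbon. It thought that carbon would be a weak electrophile, since the hydroxyl group was thought to donate into it. The forecaster held that the hydroxyl oxygen should leave carbon only reluctantly. It reasoned that the new bond from oxygen to nitrogen would be weak. From all this the forecaster expected a barrier beyond those of ordinary additions. On the geometry, the forecaster pictured the carbon-oxygen bond as largely broken at the saddle point, since the carbon would have to accept N5 as well. It expected the oxygen-nitrogen bond to be substantially formed there.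

I turn to the calculation, geometry before energy. The bond that breaks starts as C4-O3 at 1.33 Å at the reactant end of the path. The saddle point shows 1.53 Å for C4-N5 and 1.86 Å for O3-N6 and 2.06 Å for C4-O3 at the transition state. The two new bonds end as C4-N5 at 1.37 Å at the product end of the path and O3-N6 at 1.47 Å. The saddle point has a single imaginary frequency of 445i cm-1. As for the course of the path, the path runs in one stage.

I want the bonding next, and that needs a convention: charges are IAO charges and bond orders are Wiberg bond orders in the IAO basis, at B3LYP-D3(BJ)/def2-SVP. The calculation gives C4-O3 with a bond order of 0.26 at the transition state and N6-N5 with a bond order of 1.14. For the two new bonds, the bond order of C4-N5 at the transition state, 0.75, is larger than that of O3-N6, 0.50. As an overall measure, on average the three forming and breaking bonds stand at 66% of their change in bond order at the transition state. The oxygen in transit goes from O3 with a charge of -0.47 e at the reactant end of the path to O3 with a charge of -0.63 e at the transition state.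

Now I need energies, so I fix the terms: the level is ωB97M-V/def2-TZVP//B3LYP-D3(BJ)/def2-SVP in the gas phase and the energies are given in electronic energy, unless something else is named; a barrier is counted from the minimum at the reactant end of the path. The calculation gives a reaction energy of 79.4 kcal/mol in electronic energy between the minima at the two ends of the path at ωB97M-V/def2-TZVP//B3LYP-D3(BJ)/def2-SVP in the gas phase. For the climb the calculation gives a barrier of 99.2 kcal/mol in electronic energy above the minimum at the reactant end of the path at ωB97M-V/def2-TZVP//B3LYP-D3(BJ)/def2-SVP in the gas phase.

I go through the verdicts one at a time. On the position of the saddle point: the blind forecast that the transition state would be late holds: the saddle point is late. On the bond to nitrogen: the blind forecast of 1.85 Å for O3-N6 at the transition state came out 0.01 Å too short, which counts as a hit. On the bond that leaves carbon: the forecast of 2.05 Å for C4-O3 came out 0.01 Å too short, which counts as a hit. On the height of the climb: the blind forecast of 62.0 kcal/mol for the barrier in electronic energy above the minimum at the reactant end of the path at ωB97M-V/def2-TZVP//B3LYP-D3(BJ)/def2-SVP in the gas phase came out 37.2 kcal/mol too low.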